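`C[C:6](=[CH2:5])[C-:2](c1cccc(Cl)c1)[N+:1](C)=[CH2:9]`

The new bond to make is C9-C5, and the whole job is drawn in one line: `C[C:6](=[CH2:5])[C-:2](c1cccc(Cl)c1)[N+:1](C)=[CH2:9]>>C[C:6]1=[C:2](c2cccc(Cl)c2)[N:1](C)[CH2:9][CH2:5]1`. No bond is drawn as breaking outright. N1-C9 drops to a single bond. C6-C5 drops to a single bond. C2-C6 rises to a double bond.

I read the left side as a chain of five atoms, C5, C6, C2, N1 and C9, with a formal minus on C2 and a formal plus on N1. C9 is the methylene end on N1, and C5 is the methylene end on C6. Those two ends are the atoms that have to meet. The chlorophenyl ring on C2, the methyl group on N1 and the methyl group on C6 all ride along. This is one molecule closing on itself, so nothing else has to come in.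

The right side, `C[C:6]1=[C:2](c2cccc(Cl)c2)[N:1](C)[CH2:9][CH2:5]1`, has no formal charges left, and its new ring holds five atoms, one of them nitrogen. In that product, C2 and C6 are the two ring carbons of the double bond, N1 is bonded to C2, C9 and its methyl group, and C9 and C5 are two methylene groups side by side.

The step drawn here, read from left to right, is a 1,5-electrocyclisation of a C-vinyl azomethine ylide.

What a synthetic chemist wants from such a drawing is what the ring closure costs and where along the way that cost is paid. For all that comes, the level is B3LYP-D3(BJ)/def2-SVP in the gas phase, the energies are given in electronic energy and a barrier is counted from the minimum at the reactant end of the path, unless something else is named. Where the progress of a bond comes up, bond orders are Wiberg bond orders in the IAO basis and charges are IAO charges.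

Keep your eye on C9 and C5, the two methylene ends. At 25% of the stretch of the path in which the bonds change, the electronic energy at B3LYP-D3(BJ)/def2-SVP in the gas phase is 8.1 kcal/mol above the minimum at the reactant end of the path, with C9-C5 at 2.53 Å (bond order 0.33).

Where does the transition state lie? 32% of the stretch of the path in which the bonds change lies before the transition state. Judged by how far the bond change has come at the transition state, 30% (under 40% early, over 60% late), the transition state is early; the per cent of the stretch says where it lies on the way, which is another measure.

How high is the barrier for this ring closure? The climb comes out as a barrier that comes to 8.4 kcal/mol in electronic energy above the minimum at the reactant end of the path at B3LYP-D3(BJ)/def2-SVP in the gas phase. Beside it stands a barrier that comes to 8.4 kcal/mol in electronic energy above the minimum at the reactant end of the path at ωB97M-V/def2-TZVP//B3LYP-D3(BJ)/def2-SVP in the gas phase. The path runs in one stage.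

At what point of the stretch is C9-C5 half changed? C9-C5 is half changed at 47% of the stretch of the path in which the bonds change.

Now look at C9 and C5 once more. At 95% of the stretch of the path in which the bonds change, the electronic energy at B3LYP-D3(BJ)/def2-SVP in the gas phase is 27.5 kcal/mol below the minimum at the reactant end of the path, with C9-C5 at 1.74 Å (bond order 0.95). The path goes on beyond the point at 95% of that stretch: the energy there is still 18.6 kcal/mol above the minimum at the product end of the path. The calculation gives a -46.1 kcal/mol reaction energy in electronic energy between the minima at the two ends of the path at B3LYP-D3(BJ)/def2-SVP in the gas phase.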